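`CN1CC[C@H]1COc1cc[c:2]([Br:1])nc1.[Cu:4]<-1([N:3]2C(=O)CCC2)<-[n]2c(cc(C(C)(C)C)cc2)-c2[n]1ccc(C(C)(C)C)c2`

Start with what stays put on both sides: the azetidine ring with its methyl group on nitrogen, its stereocentre as drawn, the ether oxygen tying that ring to the pyridine ring, the tert-butyl groups, and the bond Cu4-N3 into the lactam ring. The step itself: `CN1CC[C@H]1COc1cc[c:2]([Br:1])nc1.[Cu:4]<-1([N:3]2C(=O)CCC2)<-[n]2c(cc(C(C)(C)C)cc2)-c2[n]1ccc(C(C)(C)C)c2>>[Cu:4]<-1(<-[n]2c(-c3cc(C(C)(C)C)cc[n]31)cc(C(C)(C)C)cc2)([c:2]1ncc(cc1)OC[C@H]1N(CC1)C)([Br:1])[N:3]1C(CCC1)=O`. Both geometries and energies were taken from the neural network potential OrbMol v2. Notes to self: read the drawing first, then the three points. What sits on the metal? At the start Cu4 holds di-tert-butylbipyridine and a deprotonated pyrrolidinone. Which atoms move? Br1 sits on C2, the pyridine carbon bonded to the ring nitrogen, and the ether oxygen sits on a different ring carbon. As drawn, Cu4-C2 and Cu4-Br1 form, and C2-Br1 breaks. The step is the cleavage of an aryl-halogen bond at a neutral copper complex, an oxidative addition. Now the open questions. How do the partners stand to each other at the start? At the start the two drawn molecules form one complex. Where is the aryl bromide then? The aryl halide is not yet bound to Cu4 at the start, and its approach is part of the climb. Which spin state was taken? All three points were computed with paired spins, as a singlet. On to the shape. How far has C2-Br1 stretched? At the transition state C2-Br1 comes to 2.28 Å; it is 1.91 Å before the step and 2.99 Å after the step. How far along is the bond from copper to carbon? Cu4-C2 is 2.02 Å in the transition state and 1.89 Å after the step. Does the bond from copper to bromine arrive at the same pace? Cu4-Br1 is 2.38 Å at the saddle and 2.33 Å after the step. Does the lactam nitrogen move on Cu4? At the saddle point Cu4-N3 is 1.96 Å, after the step 1.89 Å. What do the angles at the metal do? The angle C2-Cu4-Br1 moves from 62° in the transition state to 90° after the step. At the transition state the angle N3-Cu4-C2 is 90°, after the step 79°. That covers the geometry. OrbMol v2 was fitted to ωB97M-V/def2-TZVPD, and a small network taught at this level on similar steps corrected its electronic energies. On to the energies. Barriers are counted from the starting minimum, in gas-phase electronic energy. The forward climb takes a barrier that comes to 34.4 kcal/mol. Just one starting conformer and arrangement of the partners was followed. Now the end of the step. The step ends 25.3 kcal/mol above its start. The end complex faces an activation barrier of 9.1 kcal/mol for the way back. Is zero-point energy in these figures? The electronic energies hold no zero-point energy. Only this step of the cycle was computed. At the end of this step one nitrogen of the chelating ligand is held only loosely by copper.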